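`C1CCC(CC1)Nc1[n:3][c:8](-[c:4]2[c:2]3c([nH][cH:6]2)ccc[n:5]3)[c:1]([Cl:7])cn1`

We begin with two aromatic units on the board: a pyridine fused to a pyrrole on one side, a pyrimidine on the other, and a single bond joining them, from C4 of the pyrrole to C8 of the pyrimidine. Here is the molecule: `C1CCC(CC1)Nc1[n:3][c:8](-[c:4]2[c:2]3c([nH][cH:6]2)ccc[n:5]3)[c:1]([Cl:7])cn1`. Both geometries and energies were computed with OrbMol v2, which is a neural network potential. Going round the pyrimidine, we find two ring nitrogens, and on the carbon between them an amino group that carries a cyclohexane ring. In the fused unit the pyrrole nitrogen carries a hydrogen, and N5 belongs to the pyridine, bonded to the fusion carbon C2.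

The moving part is the C8-C4 bond, with the pyrimidine spinning at one end, the fused pair at the other, and the cyclohexane ring riding along. What happens here is the passage of two linked aromatic rings through a common plane. Next to the axis, C2 belongs to a fused ring, C6 bears a hydrogen, C1 bears a chlorine and N3 is bare.

Start and end are drawn alike, and the drawing leaves the shape open, so we write our questions on the board. How far do the rings stand from a common plane at the outset? Where do the ring neighbours of C8 go as the rings come through? Which contact gets tightest, chlorine with hydrogen or N3 with N5? Does the axis bond stretch, or does an angle open out? What does the passage cost, and do the two ends come out level?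

We take the shape first. The twist about C8-C4 is about 40° at the outset, 1° at the top and about 40° at the finish. In the flat form C1 lines up with C6, and N3 with C2. The torsion angle C1-C8-C4-C2 measures 179° at the top. At the top, where C1 meets C6, Cl7···H6 is down to 2.48 Å. Where N3 passes C2, N3···N5 closes to 2.90 Å at the top. The angle C1-C8-C4 is 124° at the outset, 127° at the top and 124° at the finish. C8-C4 stays at 1.47 Å throughout. The potential mimics ωB97M-V with def2-TZVPD.

With the geometry on the board, we start the energy column. The measure is gas-phase electronic energy, from the starting minimum, if nothing else is said. Getting over the top takes a climb of 1.4 kcal/mol in electronic energy to the saddle point, and we write beside it a free energy barrier of 2.0 kcal/mol at 298 K (low modes treated after Grimme). The barrier rests on a single starting conformer. End minus start comes to 0.2 kcal/mol in electronic energy, and the two count as level. The free energy of the step at 298 K comes to 0.0 kcal/mol. We put down the marker with one caveat. Only this passage was computed, not the one that brings C1 past C2.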